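What does swapping the ethyl group on the alkyne for a methoxymethyl group do to this ring closure?

Let us begin with the drawing, before any energy comes in. The ethyl member is `O=[N+]([O-])c1ccc([C:6]#[N+:8][CH2-:7])cc1.CC[C:4]#[CH:3]>>CC[C:4]1=[CH:3][CH2:7][N:8]=[C:6]1c1ccc([N+](=O)[O-])cc1`. In `O=[N+]([O-])c1ccc([C:6]#[N+:8][CH2-:7])cc1`, the nitro-bearing aryl ring sits on C6, and C7 is a bare methylene end; N8 stands between them. In the alkyne `CC[C:4]#[CH:3]`, C3 carries a hydrogen and C4 carries the ethyl group. Two new bonds form, C6-C4 and C7-C3, and a ring of five atoms closes. Now make the one change: the partner becomes `COC[C:4]#[CH:3]`. The group that varies sits directly on C4, an atom that takes on a new bond, and its oxygen stands one carbon away from C4.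

What might one foresee from that alone? The forecaster reasoned that negative charge would build on C4 as C7 attached to C3. It expected the ethyl chain to give that charge no help. The forecaster argued that the inductive pull of the methoxymethyl oxygen would steady that charge. It concluded that the methoxymethyl member would have the lower barrier. It judged the effect to be only inductive and passed through one saturated carbon, and it guessed a size for the gap on those terms.

Here the level is ωB97M-V/def2-TZVP//B3LYP-D3(BJ)/def2-SVP in the gas phase, energies are told in electronic energy and a barrier is measured from the separated molecules, save where something else is named. The blind forecast that the methoxymethyl member would have the lower barrier holds: the barrier in electronic energy above the separated molecules at ωB97M-V/def2-TZVP//B3LYP-D3(BJ)/def2-SVP in the gas phase for the ethyl member, 8.5 kcal/mol, is higher than that for the methoxymethyl member, 4.9 kcal/mol. On the size of the gap, the blind forecast of 1.5 kcal/mol for the gap by which the methoxymethyl member would lie below the other, both barriers taken in electronic energy above the separated molecules at ωB97M-V/def2-TZVP//B3LYP-D3(BJ)/def2-SVP in the gas phase, came out 2.1 kcal/mol too small. Put as one member against the other, the barrier in electronic energy above the separated molecules at ωB97M-V/def2-TZVP//B3LYP-D3(BJ)/def2-SVP in the gas phase of the ethyl member lies 3.6 kcal/mol above that of the methoxymethyl member.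

Now let us look inside each transition state. By bond order is meant the Wiberg bond order in the IAO basis, by charge the IAO charge, at B3LYP-D3(BJ)/def2-SVP. The transition state is early in both members.

The bond to ask about next is C6-C4, the one that reaches the atom carrying the group. C6-C4 at the transition state of the methoxymethyl member, 2.51 Å, is longer than that bond at the transition state of the ethyl member, 2.42 Å. On the two atoms of that bond, the charge on C4 at the transition state of the methoxymethyl member, -0.08 e, is more negative than that at the transition state of the ethyl member, -0.05 e, and the charge on C6 at the transition state of the methoxymethyl member, 0.04 e, is more negative than that at the transition state of the ethyl member, 0.07 e. Then comes the other new bond, at the methylene end: the two members are about the same in the C7-C3 distance, the charge on C7 and the charge on C3, all at the transition state.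

Next, take each member by itself. In the ethyl member, C7-C3 at the transition state of the ethyl member, 2.46 Å, is longer than C6-C4, 2.42 Å. Even so, at the transition state of the ethyl member, C7-C3 and C6-C4 are about equally far along. Turning to the methoxymethyl member, C6-C4 at the transition state of the methoxymethyl member, 2.51 Å, is longer than C7-C3, 2.45 Å, and at the transition state of the methoxymethyl member, C7-C3 and C6-C4 are about equally far along.

Two comparisons remain. At the end of the step, the reaction energy in electronic energy between the separate, relaxed molecules of the two sides at ωB97M-V/def2-TZVP//B3LYP-D3(BJ)/def2-SVP in the gas phase for the ethyl member, -95.4 kcal/mol, is higher than that for the methoxymethyl member, -98.7 kcal/mol. Back at the barrier, now at the level of the geometries, the barrier in electronic energy above the separated molecules at B3LYP-D3(BJ)/def2-SVP in the gas phase for the ethyl member, 5.4 kcal/mol, is higher than that for the methoxymethyl member, 2.0 kcal/mol.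

Does the C6-C4 distance at the transition state go along with the barrier here?

In this pair the lower barrier in electronic energy above the separated molecules at ωB97M-V/def2-TZVP//B3LYP-D3(BJ)/def2-SVP in the gas phase goes with the longer C6-C4 distance at the transition state.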